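`CO[C:7]1=[N:6][C@@H:4]([Si](C)(C)C)[CH2:1]1`

Both ring neighbours of the methylene carbon C1 carry a substituent: C7 bears a methoxy group, and C4 bears a trimethylsilyl group and one hydrogen. N6 closes the four-membered ring between them, doubly bonded to C7 and singly bonded to C4. The step under discussion is drawn as `CO[C:7]1=[N:6][C@@H:4]([Si](C)(C)C)[CH2:1]1>>CO[C:7](/[N:6]=[CH:4]\[Si](C)(C)C)=[CH2:1]`.

The step drawn here, read from left to right, is a four-electron ring opening of a 1-azetine.

The drawn structures state what has to change. C1-C4 breaks, C1-C7 rises to a double bond, N6-C4 rises to a double bond, and C7-N6 drops to a single bond. The open chain that results has the methoxy group on C7, beside a methylene end, and the trimethylsilyl group on C4.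

How high is the barrier to this change? Since one saddle point can be quoted as several numbers, what does each kind of energy give for it? What do other levels of theory give on the same structures? And where does the path end in energy relative to its start?

Throughout, what follows is electronic energy at ωB97M-V/def2-TZVP on geometries from B3LYP-D3(BJ)/def2-SVP in the gas phase wherever nothing else is named, with each barrier counted from the reactant at its lowest located minimum.

The ladder begins with the bare electronic energy, and there the ring opening has a barrier of 37.2 kcal/mol in electronic energy above the reactant at its lowest located minimum at ωB97M-V/def2-TZVP//B3LYP-D3(BJ)/def2-SVP in the gas phase. The first correction brings a barrier of 35.5 kcal/mol in electronic energy with zero-point energy above the reactant at its lowest located minimum at ωB97M-V/def2-TZVP//B3LYP-D3(BJ)/def2-SVP in the gas phase. The next rung of the ladder shows a barrier of 35.4 kcal/mol in enthalpy above the reactant at its lowest located minimum at ωB97M-V/def2-TZVP//B3LYP-D3(BJ)/def2-SVP in the gas phase.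

The free energy of activation is the free-energy difference between the saddle point and the reactant minimum, taken in a chosen standard state.

For this quantity the harmonic treatment yields a barrier of 35.8 kcal/mol in free energy (harmonic, 1 atm) above the reactant at its lowest located minimum at ωB97M-V/def2-TZVP//B3LYP-D3(BJ)/def2-SVP in the gas phase. In the other standard state the step has a barrier of 35.8 kcal/mol in free energy (harmonic, 1 M) above the reactant at its lowest located minimum at ωB97M-V/def2-TZVP//B3LYP-D3(BJ)/def2-SVP in the gas phase. A separate treatment of the low modes yields a barrier of 35.7 kcal/mol in free energy (low modes after Grimme, 1 atm) above the reactant at its lowest located minimum at ωB97M-V/def2-TZVP//B3LYP-D3(BJ)/def2-SVP in the gas phase. Its counterpart in the other standard state is a barrier of 35.7 kcal/mol in free energy (low modes after Grimme, 1 M) above the reactant at its lowest located minimum at ωB97M-V/def2-TZVP//B3LYP-D3(BJ)/def2-SVP in the gas phase.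

The next question concerns the level of theory, with the kind of energy back at the electronic one. Keeping the structures of the saddle point and of the minima on both sides as B3LYP-D3(BJ)/def2-SVP gave them, the barrier in electronic energy above the reactant at its lowest located minimum in the gas phase is 33.4 kcal/mol at B3LYP-D3(BJ)/def2-SVP, 35.4 kcal/mol at B3LYP/6-31G(d), 33.5 kcal/mol at B3LYP-D3(BJ)/6-31G(d) and 37.2 kcal/mol at ωB97M-V/def2-TZVP. Set against the level of the geometries, in electronic energy in the gas phase, the change from B3LYP-D3(BJ)/def2-SVP to B3LYP/6-31G(d)//B3LYP-D3(BJ)/def2-SVP raises the barrier, counted from the reactant at its lowest located minimum, by 2.0 kcal/mol. Then, in electronic energy in the gas phase, the change from B3LYP-D3(BJ)/def2-SVP to B3LYP-D3(BJ)/6-31G(d)//B3LYP-D3(BJ)/def2-SVP moves the barrier, counted from the reactant at its lowest located minimum, by 0.1 kcal/mol, which counts as about the same.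

The path ends at the open chain. The step has a reaction energy of 5.8 kcal/mol in electronic energy between the minima at the two ends of the path at B3LYP-D3(BJ)/def2-SVP in the gas phase. It has a reaction energy of 10.7 kcal/mol in electronic energy between the minima at the two ends of the path at ωB97M-V/def2-TZVP//B3LYP-D3(BJ)/def2-SVP in the gas phase.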